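On seeing `C/[N:9]=[N+:7](\[N-:1]C)[CH3:6]>>C/[N:9]=[N:7]\[N:1](C)[CH3:6]`, the forecaster thought of a methyl group passing from one nitrogen to its neighbour. As drawn, the chain has three nitrogens. N7 stands in the middle with a formal positive charge and holds the methyl carbon C6. N1 stands at one end with a formal negative charge and a methyl group of its own. N9 stands at the other end, double-bonded to N7 and carrying a further methyl group. In the product N7 has no methyl group, N1 bears two, and no formal charge remains. C6-N7 breaks and C6-N1 forms.

The forecaster pictured a single concerted migration over a three-centre array. The methyl group should bridge the N1-N7 bond and keep its configuration. The forecaster reasoned that a shift with four electrons in the cyclic array should be electronically unfavourable. A simple methyl group should also offer poor support for partial positive or radical character at the migrating carbon. The forecaster expected the step to release energy; it still concluded that the barrier should stand above those of ordinary polar steps and below those of bond homolysis.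

The forecaster pictured C6 roughly above the midpoint of the short N1-N7 bond. Both partial bonds should then be long and alike. The energy released in the step should leave the forming bond somewhat longer than the breaking one. The forecaster argued that the three-centre constraint should keep this asymmetry small, and it judged the transition state central.

The height of the step is the first question for the calculation. Energies here follow one convention: barriers are counted from the minimum at the reactant end of the path; unless something else is named they are given in electronic energy, in the gas phase, at ωB97M-V/def2-TZVP//B3LYP-D3(BJ)/def2-SVP. For this shift the calculation arrives at a barrier in electronic energy above the minimum at the reactant end of the path at ωB97M-V/def2-TZVP//B3LYP-D3(BJ)/def2-SVP in the gas phase that comes to 68.9 kcal/mol. The blind forecast of 38.0 kcal/mol for the barrier in electronic energy above the minimum at the reactant end of the path at ωB97M-V/def2-TZVP//B3LYP-D3(BJ)/def2-SVP in the gas phase was 30.9 kcal/mol too low. Over the whole step, the same calculation comes to a reaction energy in electronic energy between the minima at the two ends of the path at ωB97M-V/def2-TZVP//B3LYP-D3(BJ)/def2-SVP in the gas phase that comes to -5.8 kcal/mol.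

The geometry comes next, starting with the bond that forms. For this new bond the optimised structures have C6-N1 measuring 1.46 Å at the product end of the path and C6-N1 measuring 2.05 Å at the transition state. The forecast of 2.10 Å for C6-N1 was 0.05 Å too long, which counts as a hit. The bond that breaks is the next question. For the bond to N7 the optimised structures have C6-N7 measuring 1.48 Å at the reactant end of the path and C6-N7 measuring 1.86 Å at the transition state. The forecast of 1.95 Å for C6-N7 was 0.09 Å too long, which counts as a hit. Side by side, C6-N1 at the transition state, 2.05 Å, is longer than C6-N7, 1.86 Å.

For how far the bonds have come, by bond order is meant the Wiberg bond order in the IAO basis, by charge the IAO charge, at B3LYP-D3(BJ)/def2-SVP. The charges on the three atoms of the shift can be read first. N7 has 0.27 e on N7 at the reactant end of the path, then 0.04 e on N7 at the transition state. C6 has -0.30 e on C6 at the reactant end of the path, then -0.24 e on C6 at the transition state. N1 has -0.34 e on N1 at the reactant end of the path, then -0.26 e on N1 at the transition state. The two bonds to C6 show a C6-N1 bond order of 0.41 and a C6-N7 bond order of 0.48. The nitrogen chain shows an N1-N7 bond order of 1.16 and an N7-N9 bond order of 1.62. C6-N1 stands at 39% of its change in bond order, and C6-N7 stands at 50% of its change in bond order. On average the two forming and breaking bonds stand at 44% of their change in bond order. Along the path the bonds change in one stage. As to the look of the transition state, the blind forecast that the transition state would be central holds: the transition state is central.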